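Take the reacting atoms in `[CH:5]#[N+:1][CH2-:9].COC(=O)c1ccc([C:4]#[C:3]C)cc1>>COC(=O)c1ccc([C:4]2=[C:3](C)[CH2:9][N:1]=[CH:5]2)cc1` one at a time and note what each one carries. On the small partner, `[CH:5]#[N+:1][CH2-:9]`, C5 bears one hydrogen and is otherwise bonded only to N1. C9 is a methylene end with two hydrogens. N1 stands between these two carbons and has no group of its own; as drawn, it holds the formal plus charge and C9 holds the formal minus charge. On the other partner, `C[C:3]#[C:4]c1ccc(C(=O)OC)cc1`, C3 and C4 are the two ends of a triple bond, and neither has a hydrogen. C3 bears a methyl group. C4 bears a benzene ring, and that ring carries a methyl ester at the position opposite C4. The two ends of this triple bond therefore carry different groups, and the same is true of the two carbon ends of the small partner.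

As drawn, from left to right, this step is a 1,3-dipolar cycloaddition of a nitrile ylide to an alkyne.

Two bonds form in this step: C5-C4 and C9-C3. No bond is drawn as breaking. In the pairing drawn, C5, the carbon with the single hydrogen, joins C4, the carbon with the benzene ring. C9, the methylene end, joins C3, the carbon with the methyl group. C4-C3 is a triple bond in the reactant and is drawn as a double bond in the product. The triple bond of the small partner is likewise drawn as a double bond in the product, and the formal charges are gone.

The product is `COC(=O)c1ccc([C:4]2=[C:3](C)[CH2:9][N:1]=[CH:5]2)cc1`. It contains a five-membered ring made of four carbons and one nitrogen. Going round that ring, the atoms run C4, C3, C9, N1, C5 and back to C4. The methyl group stays on C3, and the benzene ring with its ester stays on C4. C9 keeps its two hydrogens and now stands between C3 and N1. C5 keeps its hydrogen and stands between N1 and C4. The ester group is a spectator as drawn, with none of its bonds changed. No atom is lost: both partners end up whole in the one product.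

Energies are electronic, at B3LYP-D3(BJ)/def2-SVP in the gas phase, counted from the complex of the two partners; how far a bond has come means the share made of its change in Wiberg bond order between the path's two ends. 14.1 kcal/mol up to the saddle point, -83.9 kcal/mol from end to end of the path. The saddle point has C5-C4 at 2.52 Å (bond order 0.18) and C9-C3 at 2.37 Å (bond order 0.24). At the saddle point the two forming bonds have come 20% of their way on the mean; its class, 207 steps computed alike, has a median of 19%, with eight of ten from 16% to 20%: this step lies at the upper edge of that span, within a point of its end. Up to a reaction energy of -86.8 kcal/mol, their median, these steps make up the more downhill half, with saddle points at a median of 18%; the other half at 19%: within a point of each other: in this class the two halves do not part; this step is of the less downhill half. Its class beside two others computed alike, in the order of their median reaction energies; each gives that median and the median of how far the bonds have come at the saddle points: this step's class, 207 steps: -86.8 kcal/mol, 19%; a gas-phase addition of the O-H bond of a single water or alcohol molecule across a carbonyl oxide, 79 steps: -31.0 kcal/mol, 27%; a Cope rearrangement, 509 steps: -2.0 kcal/mol, 49%. Within 3 points of the median of this step's class: there lie eight of ten or more of its steps, and so much a next step of the class has to allow for.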